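Start with the drawing: `C/[N:4]=[CH:7]/[C:6](CC#N)=[C:9](/C)[CH3:8]>>C[NH:4]/[CH:7]=[C:6](/CC#N)[C:9](C)=[CH2:8]`. On the left, N4 carries a methyl group and is double-bonded to C7, a carbon that bears a single hydrogen. C7 is joined to C6, which carries a cyanomethyl group, a methylene with a cyano group at its end. C6 is double-bonded to C9, and C9 bears two methyl groups. One of those methyl groups is labelled: its carbon is C8, and H8 is one of its three hydrogens. The reactant is an aldimine with a carbon-carbon double bond next to the imine carbon, and the atoms N4, C7, C6 and C9 make a chain of two double bonds joined by one single bond, with C8 on the carbon end of that chain. H8 moves from carbon to nitrogen in this step: H8-C8 breaks and H8-N4 forms. In the same step C8-C9 and C6-C7 each rise to a double bond, while C9-C6 and C7-N4 each drop to a single bond. The product is a dienamine: N4 now bears the former H8 beside its methyl group, and C8 is a methylene end on C9.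

This reaction's class has a card (the numbers of one class's reactions, counted together), which rests on 38 reactions of our own computing; each is, as drawn, a [1,5] sigmatropic shift of hydrogen from a methyl group, cis to the imine carbon and facing the lone pair of nitrogen, to the nitrogen of a 1-azadiene, giving a dienamine; they all start from an aldimine of 3-methylbut-2-enal with a carbon group on nitrogen or an N-methyl aldimine of a 2-substituted 3-methylbut-2-enal. Electronic energies throughout, at ωB97M-V/def2-TZVP//B3LYP-D3(BJ)/def2-SVP in the gas phase; barriers are measured from the minimum at the reactant end of the path. Half of the card's barriers lie under 28.9 kcal/mol, half over it; the middle eight tenths reach from 28.1 kcal/mol to 29.5 kcal/mol. For a member left out, the estimate by the others' median lies 0.5 kcal/mol from its calculated barrier on the mean; it comes within two kcal/mol for 100% of the members. The other members' median gives this reaction 29.0 kcal/mol. The calculation on this reaction itself puts the barrier at 27.8 kcal/mol. That lies under the lower end of the span of the card's middle eight tenths. The estimate missed by 1.2 kcal/mol, too high; that is larger than the card's mean error of 0.5 kcal/mol. At the saddle point, H8-N4: between 1.31 Å and 1.33 Å in eight of ten of the card's reactions, 1.32 Å by the card's estimate, 1.32 Å in the calculation; H8-C8: between 1.39 Å and 1.41 Å in eight of ten of the card's reactions, 1.40 Å by the card's estimate, 1.40 Å in the calculation.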